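Two reactions to keep straight, the pentafluorophenyl member and then the trifluoroacetyl member: `C/[N:5]=[N+:4](\C)[N-:7]c1c(F)c(F)c(F)c(F)c1F.Br[C:6]#[CH:1]>>C[N:5]1[N:4](C)[N:7](c2c(F)c(F)c(F)c(F)c2F)[C:6](Br)=[CH:1]1` and `C/[N:5]=[N+:4](\C)[N-:7]C(=O)C(F)(F)F.Br[C:6]#[CH:1]>>C[N:5]1[N:4](C)[N:7](C(=O)C(F)(F)F)[C:6](Br)=[CH:1]1`.

The two reactions shown share their class: either one, taken from left to right as drawn, is a 1,3-dipolar cycloaddition of an azimine to an alkyne.

Same in both: the left-hand side holds a chain of three nitrogens, N5, N4 and N7, plus one alkyne, and that alkyne is the identical molecule in the two reactions, with bromine on C6 and hydrogen on C1. N5 and N4 each carry a methyl group. As drawn, N5 is double-bonded to N4, N4 has the formal plus charge and N7 the formal minus charge. The right-hand side is a single molecule in each reaction, a five-membered ring running N5, N4, N7, C6, C1, and it has no formal charges.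

New on the right: the bonds N5-C1 and N7-C6. No bond disappears altogether. N5-N4 drops to a single bond, and C1-C6, a triple bond on the left, is a double bond on the right.

The one changed group is the substituent on N7. In the pentafluorophenyl member it is a six-carbon ring with five fluorines, attached through its one carbon without fluorine. In the trifluoroacetyl member it is a carbonyl carbon carrying a trifluoromethyl group, attached through that carbonyl carbon. On the left-hand side the group sits directly on N7, an atom that gains a new bond. On the right-hand side it sits on that same atom, now a ring member bonded to N4 and C6.

The same structures, those optimised in the gas phase, are used in both media; a difference of 1.0 kcal/mol or less is too close to call; above that, the lower reaction energy is the more negative or less positive one; either member's reaction energy is a difference between the separate, relaxed molecules of the two sides: right-hand side less left-hand side; only the medium changes; the reaction energies stay electronic and at B3LYP-D3(BJ)/def2-SVP.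

Taken in the gas phase, the reaction energy is -58.7 kcal/mol in the pentafluorophenyl member's case and -65.5 kcal/mol in the trifluoroacetyl member's; the trifluoroacetyl member's reaction energy is the lower of the two, by 6.8 kcal/mol.

For the reaction energy in a conductor-like polarizable continuum model of acetonitrile the calculation returns -52.8 kcal/mol for the pentafluorophenyl member and -57.1 kcal/mol for the trifluoroacetyl member; the difference comes to 4.3 kcal/mol, and the lower value belongs to the trifluoroacetyl member.

Subtracting the pentafluorophenyl member's reaction energy from the trifluoroacetyl member's gives the energy of a formal exchange: the trifluoroacetyl member's reaction forwards, the pentafluorophenyl member's backwards.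

The shifts from the gas phase to the conductor-like model of acetonitrile are +5.9 kcal/mol (the pentafluorophenyl member) and +8.4 kcal/mol (the trifluoroacetyl member); that takes the difference from -6.8 kcal/mol to -4.3 kcal/mol: a change of 2.5 kcal/mol.

From 377 reactions of this class 570 pairs were formed and counted: the median sizes are 6.7 kcal/mol for the shift of a reaction energy and 1.4 kcal/mol for the change of a difference; in eight pairs out of ten the change stays at 3.1 kcal/mol or less; of 447 pairs with a lower member in the gas phase, that member is still the lower in the conductor-like model of acetonitrile in 399, the other one in 4, and the call is too close in 44; this pair is part of that count.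

Looking ahead to the next pair of this class, no correction is applied: the difference in the gas phase is taken over in the conductor-like model of acetonitrile, and eight times out of ten that misses by 3.1 kcal/mol or less; in 399 of the 447 ranked pairs the lower member stays the same; single reaction energies are shifted at least twice as much, 6.7 kcal/mol against 1.4 kcal/mol in the median; the accuracy of the continuum model is not what these counts test.

This pair: a change of 2.5 kcal/mol in the difference, within the 3.1 kcal/mol that covers eight pairs in ten; and the trifluoroacetyl member keeps the lower reaction energy from the gas phase to the conductor-like model of acetonitrile.

How often such an estimate holds was counted on some computed cases of the class; for further cases it may hold less often.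

With the geometries unchanged, a better level, ωB97M-V/def2-TZVP, gives gas-phase reaction energies of -57.4 kcal/mol for the pentafluorophenyl member and -62.8 kcal/mol for the trifluoroacetyl member.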